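`Clc1ccc[n:5]c1.FC(F)(F)[C:1](=[O:3])[O:7][OH:4]`

Two bonds have to be made, N5-O4 and H4-O3, and two have to be broken, O4-H4 and O4-O7, in the reaction `Clc1ccc[n:5]c1.FC(F)(F)[C:1](=[O:3])[O:7][OH:4]>>Clc1ccc[n+:5]([O-:4])c1.FC(F)(F)[C:1]([OH:3])=[O:7]`. The step drawn here, read from left to right, is an oxidation of a pyridine at nitrogen to its N-oxide by a peracid.

Take nothing on trust, and read the drawing atom by atom. The ring of `Clc1ccc[n:5]c1` has six members and carries one chlorine. N5 is its nitrogen, and N5 carries no oxygen on this side of the arrow. In `[O:3]=[C:1]([O:7][OH:4])C(F)(F)F` a trifluoromethyl group stands on C1. C1 holds O3 by a double bond and O7 by a single bond, O7 is joined to O4, and O4 carries H4. On the other side, O4 stands on N5 in `[O-:4][n+:5]1cccc(Cl)c1`. O4 has therefore parted from O7 and from H4, and in `[O:7]=[C:1]([OH:3])C(F)(F)F` the former H4 stands on O3. C1-O3 drops to a single bond and O7-C1 rises to a double bond. That much the drawing shows; the heights and the timing it leaves open, and for those the calculation alone can speak.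

Unless the sentence names something else, read every energy as electronic energy at B3LYP-D3(BJ)/def2-SVP in the gas phase and every barrier as measured from the complex of the two partners. Charges are IAO charges and bond orders are Wiberg bond orders in the IAO basis.

The atoms to watch are N5, O4, O7 and H4. 1% into the stretch of the path in which the bonds change, the electronic energy at B3LYP-D3(BJ)/def2-SVP in the gas phase stands at 17.4 kcal/mol above the complex of the two partners; N5-O4 is 2.13 Å long (bond order 0.15), H4-O3 is 1.82 Å long (0.08), O4-H4 is 0.99 Å long (0.76), O4-O7 is 1.56 Å long (0.80).

Where on the stretch does the transition state lie? The transition state comes at 34% of the stretch of the path in which the bonds change. How high is it? The calculation gives a barrier of 22.2 kcal/mol in electronic energy above the complex of the two partners at B3LYP-D3(BJ)/def2-SVP in the gas phase. Beside it stands a barrier of 27.5 kcal/mol in electronic energy above the complex of the two partners at ωB97M-V/def2-TZVP//B3LYP-D3(BJ)/def2-SVP in the gas phase. How far have the four bonds moved at that point? At the transition state the four forming and breaking bonds stand, on average, at 24% of their change in bond order; under 40% counts as early and over 60% as late, so it is early; the per cent of the stretch measures something else, the place on the way. Which has moved further there, O4-O7 or N5-O4? At the transition state, N5-O4 is less advanced than O4-O7. And O4-O7 against H4-O3? At the transition state, O4-O7 is further along than H4-O3.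

Do the bonds change together or one after the other? Along the path N5-O4 lags behind O4-O7, and along the path H4-O3 lags behind N5-O4. Where on the stretch does O4-O7 give way? O4-O7 has made half of its change by 33% of the stretch of the path in which the bonds change. And N5-O4? N5-O4 has made half of its change by 50% of that stretch. Does O4-H4 wait for N5-O4? Along the path N5-O4 changes before O4-H4. And H4-O3 against O4-H4? Along the path H4-O3 and O4-H4 change together. Along the path the bonds change in one stage.

Return to N5, O4 and O7. 75% into the stretch of the path in which the bonds change, the electronic energy at B3LYP-D3(BJ)/def2-SVP in the gas phase stands at 10.6 kcal/mol above the complex of the two partners; N5-O4 is 1.47 Å long (bond order 0.94), H4-O3 is 1.58 Å long (0.24), O4-H4 is 1.08 Å long (0.61), O4-O7 is 2.22 Å long (0.08).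

The point at 75% of that stretch is not the path's end: its energy stands 43.0 kcal/mol above the minimum at the product end of the path. The calculation gives a reaction energy of -32.4 kcal/mol in electronic energy between the minima at the two ends of the path at B3LYP-D3(BJ)/def2-SVP in the gas phase.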